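`C[C:1]([O:4][C@@H:8](C(N)=O)[CH:5]=[CH2:6])=[CH2:3]`

Both reactions make and break the same bonds among the same six atoms. C3-C6 forms and O4-C8 breaks. C1-O4 rises to a double bond, as does C8-C5, while C3-C1 and C5-C6 each drop to a single bond. The methyl group on C1 also stands in both: `C[C:1]([O:4][C@@H:8](C(N)=O)[CH:5]=[CH2:6])=[CH2:3]>>C[C:1](=[O:4])[CH2:3][CH2:6]/[CH:5]=[CH:8]\C(N)=O` and `C[C:1]([O:4][C@H:8](OC(F)(F)F)[CH:5]=[CH2:6])=[CH2:3]>>C[C:1](=[O:4])[CH2:3][CH2:6]/[CH:5]=[CH:8]\OC(F)(F)F`.

One group differs, and it stands on C8: carbamoyl in one member, trifluoromethoxy in the other. C8 is itself a reacting atom, and its bond to O4 is the one that breaks. What does this swap do to the barrier? And where do the two transition states differ: at C8 and O4-C8, or at C3-C6, whose C6 stands two bonds from C8?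

Take the barrier. Unless something else is named, an energy here is an electronic energy at ωB97M-V/def2-TZVP on geometries from B3LYP-D3(BJ)/def2-SVP in the gas phase, and a barrier is counted from the reactant at its lowest located minimum. In the calculation, going from the carbamoyl member to the trifluoromethoxy member raises the barrier in electronic energy above the reactant at its lowest located minimum at ωB97M-V/def2-TZVP//B3LYP-D3(BJ)/def2-SVP in the gas phase by 1.8 kcal/mol, from 32.6 kcal/mol to 34.4 kcal/mol.

Now the transition state of each member, beginning at C8, where the group stands. By bond order is meant the Wiberg bond order in the IAO basis, by charge the IAO charge, at B3LYP-D3(BJ)/def2-SVP. How long is O4-C8 in each, and what charge sits on C3, O4 and C6? At the optimised saddle points, the two members are about the same in the O4-C8 distance, the charge on C3, the charge on O4 and the charge on C6, all at the transition state.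

What charge does C8 itself carry? The charge on C8 at the transition state of the trifluoromethoxy member, 0.18 e, is more positive than that at the transition state of the carbamoyl member, -0.04 e.

Then the forming bond. How long is C3-C6 in each? C3-C6 at the transition state of the carbamoyl member, 2.47 Å, is longer than that bond at the transition state of the trifluoromethoxy member, 2.35 Å.

Which bond has come further within each transition state? O4-C8 is further along than C3-C6 at the transition state of the carbamoyl member, and at the transition state of the trifluoromethoxy member, C3-C6 is less advanced than O4-C8.

Where does each transition state stand along the path? The transition state of the carbamoyl member is early, and the transition state of the trifluoromethoxy member is central.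

Where does each step end? On the computed energies, the reaction energy in electronic energy between the separate, relaxed molecules of the two sides at ωB97M-V/def2-TZVP//B3LYP-D3(BJ)/def2-SVP in the gas phase for the carbamoyl member, -22.3 kcal/mol, is lower than that for the trifluoromethoxy member, -18.4 kcal/mol.

And the C3-C6 distance at the transition state, set beside the barrier?

In this pair the lower barrier in electronic energy above the reactant at its lowest located minimum at ωB97M-V/def2-TZVP//B3LYP-D3(BJ)/def2-SVP in the gas phase goes with the longer C3-C6 distance at the transition state.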